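On seeing `CC[CH:8]([OH:5])[CH2:3][CH3:7]`, the forecaster thought of a fragmentation in a single motion through a ring of reacting atoms. The drawn reaction is `CC[CH:8]([OH:5])[CH2:3][CH3:7]>>CC[CH:8]=[O:5].[CH2:7]=[CH2:3].[H][H]`. O5 carries H5, C8 carries O5 and is joined to C3, C3 is joined to C7, and C7 carries H7. Three bonds break: O5-H5 breaks, C7-H7 breaks and C8-C3 breaks. One bond forms, H5-H7, which is the bond of `[H][H]`. C8-O5 rises to a double bond in `CC[CH:8]=[O:5]`, and C3-C7 rises to a double bond in `[CH2:7]=[CH2:3]`. The reacting atoms H7, C7, C3, C8, O5 and H5 form a ring of six atoms at the transition state.

The forecaster judged the size of this ring to be geometrically comfortable. It reasoned that the electronic demand would nevertheless be harsh, because two bonds to hydrogen and a carbon-carbon bond are given up for one bond between hydrogens and two pi bonds. The forecaster thought that the two hydrogens would carry too little opposite polarisation to help their union. The barrier was expected to exceed that of a pericyclic hydrogen shift. The forecaster reasoned that many bonds would have to be changed before the hydrogen molecule could form, so it expected a roughly synchronous transition state near the middle of the path. The carbon-carbon bond should then be clearly stretched, and the carbon-hydrogen bond should be partly broken.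

The geometry comes before the energy. The bond from C7 to its departing hydrogen begins as C7-H7 measuring 1.10 Å at the reactant end of the path, and the optimised saddle point has C7-H7 measuring 1.62 Å at the transition state. On this distance, the forecast of 1.55 Å for C7-H7 is 0.07 Å shorter than the calculated value and counts as a hit. The bond between the carbinol carbon and its methylene neighbour starts as C8-C3 measuring 1.54 Å at the reactant end of the path, and the calculation finds C8-C3 measuring 2.24 Å at the transition state. The forecast of 2.20 Å for C8-C3 is 0.04 Å shorter than the calculated value and counts as a hit. On the oxygen side of the ring, the hydroxyl bond goes from O5-H5 measuring 0.97 Å at the reactant end of the path to O5-H5 measuring 1.39 Å at the transition state. Across the ring, the two hydrogens stand as H5-H7 measuring 0.89 Å, against H5-H7 measuring 0.76 Å at the product end of the path.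

The next question is what the climb to this structure costs. For the energies, what follows is electronic energy at B3LYP-D3(BJ)/def2-SVP in the gas phase wherever nothing else is named, with each barrier counted from the minimum at the reactant end of the path. The two single-point levels give a 90.1 kcal/mol barrier in electronic energy above the minimum at the reactant end of the path at M06-2X/def2-TZVP//B3LYP-D3(BJ)/def2-SVP in the gas phase and a 90.3 kcal/mol barrier in electronic energy above the minimum at the reactant end of the path at ωB97M-V/def2-TZVP//B3LYP-D3(BJ)/def2-SVP in the gas phase. At the level of the geometry itself the result is an 81.8 kcal/mol barrier in electronic energy above the minimum at the reactant end of the path at B3LYP-D3(BJ)/def2-SVP in the gas phase. For this quantity, the blind forecast of 72.0 kcal/mol for the barrier in electronic energy above the minimum at the reactant end of the path at B3LYP-D3(BJ)/def2-SVP in the gas phase lies 9.8 kcal/mol under the calculated value. The three fragments lie at a reaction energy of 49.3 kcal/mol in electronic energy between the minima at the two ends of the path at B3LYP-D3(BJ)/def2-SVP in the gas phase.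

How far has each bond come at the saddle point? For the electronic analysis, the charges are IAO charges and the bond orders are of Wiberg's kind, in the IAO basis. The two bonds that become double appear as C3-C7 with a bond order of 1.57 at the transition state and C8-O5 with a bond order of 1.52. Among the breaking bonds, C7-H7 has covered 69% of the way to its product bond order, C8-C3 has covered 64% of the way to its product bond order and O5-H5 has covered 66% of the way to its product bond order. For the forming bond, H5-H7 has covered 57% of the way to its product bond order. Over the set, the four forming and breaking bonds have made 64% of their change in bond order on average, and the computed structure shows a synchronicity of 0.96 at the transition state. As to the course of the reaction, the path runs in one stage, and along the path C7-H7 and O5-H5 change together. Concerning the place of the saddle point on the path, the blind forecast that the transition state would be central does not hold: the transition state is late.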